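`O=[N+]([O-])c1ccc([C:6]2=[CH:2][C@@H:7]3O[C@H:1]2[CH:4]=[CH:3]3)cc1`

A phenyl ring with a nitro group para to its point of attachment sits on C6, and the neighbouring carbon C2, joined to C6 by a double bond, bears a single hydrogen. The step as drawn is `O=[N+]([O-])c1ccc([C:6]2=[CH:2][C@@H:7]3O[C@H:1]2[CH:4]=[CH:3]3)cc1>>O=[N+]([O-])c1ccc([C:6]#[CH:2])cc1.o1[cH:7][cH:3][cH:4][cH:1]1`. As drawn, from left to right, this step is a retro-Diels-Alder loss of an alkyne from a 7-oxanorbornadiene to a furan. In the reactant, C1 and C7 are the two bridgehead carbons: each bears one hydrogen, and each is bonded to the bridging oxygen atom. Two carbon bridges also span them. One runs from C1 through C6 and C2 to C7 and carries the aryl group; the other runs from C1 through C4 and C3 to C7, with a double bond between C3 and C4, and each of these two carbons bears one hydrogen. The substituted bridge is therefore unsymmetrical: the aryl-bearing C6 is bonded to bridgehead C1, and the hydrogen-bearing C2 to bridgehead C7. C1 and C7 are stereocentres as drawn. Two bonds break, C7-C2 and C1-C6, the two single bonds that tie the substituted bridge to the bridgeheads. The bonds from C1 and C7 to the oxygen remain, as does every bond of the aryl group, and no new bond joins atoms that were unbonded. The other changes are changes of order: C7-C3 and C4-C1 each rise to a double bond, C3-C4 drops to a single bond, and C6-C2 rises to a triple bond. New in the products are the furan ring, made up of the oxygen with C1, C4, C3 and C7, and a terminal alkyne with the aryl group on C6 and hydrogen on C2. Counted from the reactant at its lowest located minimum: electronic energies, gas phase, geometries from B3LYP-D3(BJ)/def2-SVP throughout. 33.7 kcal/mol at B3LYP-D3(BJ)/def2-SVP, 32.0 kcal/mol at B3LYP-D3(BJ)/def2-TZVP: this step's barrier moves by -1.7 kcal/mol between the two. In its class, 153 steps computed alike, the same change comes to -1.6 kcal/mol in the median and to between -2.4 kcal/mol and -1.2 kcal/mol in eight of ten: this step lies inside that span. What to allow for on a next step of this class computed alike: 0.8 kcal/mol around the barrier at B3LYP-D3(BJ)/def2-SVP with the class's median added, as in eight of ten or more of these steps. Tried on this step: 32.1 kcal/mol expected, 32.0 kcal/mol found at B3LYP-D3(BJ)/def2-TZVP: off by 0.1 kcal/mol, inside the allowance. This step's barrier is better taken from ωB97M-V/def2-TZVP, which on the same geometries gives 42.0 kcal/mol.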